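Which bonds have to be made and broken in `Fc1ccc(C[S:1][O:5][CH2:3][C:8]#[CH:6])cc1>>Fc1ccc(C[S@:1]([CH:6]=[C:8]=[CH2:3])=[O:5])cc1`? C6-S1 forms and C3-O5 breaks.

As drawn, from left to right, this step is a [2,3]-sigmatropic rearrangement of a propargylic sulfenate to an allenyl sulfoxide.

What stands on the left? The sulfenate has a two-coordinate sulfur, S1, with two neighbours: O5 and the methylene carbon of a para-fluorobenzyl group. O5 carries the propargylic chain through C3, a methylene carbon. C3 is bound to C8, and C8 is joined by a triple bond to the terminal carbon C6, which bears one hydrogen.

What stands on the right? The sulfoxide has three neighbours on S1: O5, the methylene carbon of the same para-fluorobenzyl group, and C6. The chain is now an allene. C6 bears one hydrogen, C8 bears none, and C3 is its methylene end with two hydrogens. S1 is drawn with one defined configuration.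

How do O5-S1, C8-C3 and C6-C8 compare between the two drawings? O5-S1 rises to a double bond. C8-C3 rises to a double bond as well. C6-C8 is a triple bond on the left and a double bond on the right.

Are the two sides isomers? Both hold the same atoms, so one molecule turns into its isomer, and the step has no second partner.

Only the level of the energy changes: the geometries are those of B3LYP-D3(BJ)/def2-SVP; a reaction energy is the difference between the reactant and the product, each at its lowest located minimum; the comparison is of electronic energies in the gas phase.

This step's reaction energy is 2.0 kcal/mol at B3LYP-D3(BJ)/def2-SVP and -9.7 kcal/mol at B3LYP-D3(BJ)/def2-TZVP: the reaction energy shifts by -11.7 kcal/mol; the two levels give the reaction energy opposite signs.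

In this class, with 89 steps counted, the shift has its median at -11.8 kcal/mol; -12.8 kcal/mol to -11.3 kcal/mol holds eight of ten; this step is among those counted and lies inside that span.

Given a further step of the class, its reaction energy at B3LYP-D3(BJ)/def2-SVP less 11.8 kcal/mol stands for the one at B3LYP-D3(BJ)/def2-TZVP, give or take 1.0 kcal/mol, as far as that span reaches from the median; the margin is on the shift between the two levels alone, not on how accurate either level is.

On this step: 2.0 kcal/mol less 11.8 kcal/mol gives -9.8 kcal/mol; at B3LYP-D3(BJ)/def2-TZVP the calculation gives -9.7 kcal/mol, 0.1 kcal/mol away, inside the margin.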